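The two partners are the cumulene `C=[C:6]=[C:9]=C` and the amide `C[C:1](=O)[NH2:4]`. C6 and C9 are the two inner carbons of the cumulene, and each carries a terminal methylene end. C1 is the carbonyl carbon of the amide, bearing a methyl group, the oxygen and N4, which is an amino nitrogen with two hydrogens.

What has to happen can be read from the product `C=[C:6]([C:9](=C)[NH2:4])[C:1](C)=O`. C1-C6 forms and N4-C9 forms, while C1-N4 breaks. The four reacting atoms C1, N4, C9 and C6 make a ring of four atoms at the transition state. The acetyl group ends up on C6 and the amino group on C9.

How would this run, judged from the structures alone? The forecaster reasoned that delocalisation of the nitrogen lone pair into the carbonyl group should make the amide bond reluctant to stretch. It reasoned that a four-centre addition with no catalyst would have to pass through one costly saddle point, so a high barrier was expected. The forecaster thought that the carbonyl carbon would be the most reactive site and that the bond from C1 to C6 should therefore develop ahead of the bond from N4 to C9. The nitrogen was expected to be released and to swing onto C9 only in a second phase, so that the path would run in two stages through one saddle. The forecaster argued that the reorganisation of the amide would come after the first bond had developed, and that the transition state should therefore be late.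

Two conventions are needed to follow the path. For the energies, unless something else is named, an energy here is an electronic energy at B3LYP-D3(BJ)/def2-SVP in the gas phase, and a barrier is counted from the complex of the two partners. For the bonds, bond orders are Wiberg bond orders in the IAO basis.

Where do the four atoms stand at the top of the climb? The thing to look at there is each of the two new contacts beside the amide bond: at 36% of the stretch of the path in which the bonds change the electronic energy at B3LYP-D3(BJ)/def2-SVP in the gas phase is 56.1 kcal/mol above the complex of the two partners, with C1-C6 at 1.83 Å (bond order 0.51), N4-C9 at 2.10 Å (0.34), C1-N4 at 1.53 Å (0.84).

How high is that? The path's own summit is a barrier of 56.1 kcal/mol in electronic energy above the complex of the two partners at B3LYP-D3(BJ)/def2-SVP in the gas phase. A single-point energy on the same geometry yields a barrier of 58.1 kcal/mol in electronic energy above the complex of the two partners at ωB97M-V/def2-TZVP//B3LYP-D3(BJ)/def2-SVP in the gas phase. On the height, the blind forecast of 48.0 kcal/mol for the barrier in electronic energy above the complex of the two partners at B3LYP-D3(BJ)/def2-SVP in the gas phase came out 8.1 kcal/mol too low.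

Now the place of the saddle point on the path. The blind forecast that the transition state would be late does not hold: judged by how far the bond changes have come, the transition state is early.

Do the bonds change one after another? For the new carbon-carbon bond and the amide bond the calculation is definite: along the path C1-C6 changes before C1-N4. As to the two new bonds, the blind forecast that C1-C6 would change before N4-C9 along the path has the numbers leaning in its favour: they put C1-C6 ahead at the transition state, though not by enough on every measure for a firm call. The forecast that the path would run in two stages does not hold: along the path the bonds change in one stage.

What remains is the product end, where the amide nitrogen has left C1 and sits on C9. There, at 100% of the stretch of the path in which the bonds change the electronic energy at B3LYP-D3(BJ)/def2-SVP in the gas phase is 12.9 kcal/mol below the complex of the two partners, with C1-C6 at 1.53 Å (bond order 0.93), N4-C9 at 1.42 Å (1.08), C1-N4 at 2.30 Å (0.07).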